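Bonds to make and break: `OC[C:5](/[CH:6]=[CH:1]\[CH:9]=[CH2:8])=[O:2]>>OC[C:5]1=[CH:6][CH:1]=[CH:9][CH2:8][O:2]1` forms one, C8-O2, and the other five changes are changes of bond order. As drawn, from left to right, this step is a 6 pi electrocyclic ring closure.

Reactant first, for my own sake. It's an open chain, a ketone whose carbonyl carbon C5 is bonded to a hydroxymethyl group and to the diene C6, C1, C9, C8. Walk the reacting atoms and you get a run of six: O2 double to C5, C5 single to C6, C6 double to C1, C1 single to C9, C9 double to C8. So three double bonds alternate with two single bonds, and O2 and C8 are the two ends of the run. C8 is a methylene end with two hydrogens. C6, C1 and C9 each carry one hydrogen. C5 has no hydrogen. As drawn, C5 and C9 stand cis across the C6-C1 double bond. The hydroxyl oxygen sits on the unlabelled carbon attached to C5, outside the run, and none of its bonds changes in this step. No hydrogen moves anywhere.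

Now the bookkeeping. C8-O2 is the new bond. C5-O2 drops to a single bond, C1-C6 drops to a single bond and C8-C9 drops to a single bond. In the same step C6-C5 rises to a double bond and C9-C1 rises to a double bond.

The product has a new six-membered ring with O2 as its one ring oxygen. C5 now bears O2, the hydroxymethyl group and a double bond to C6, and C8 is a ring methylene bonded to O2 and C9.

Counted from the reactant at its lowest located minimum: electronic energies, gas phase, geometries from B3LYP-D3(BJ)/def2-SVP throughout. +0.5 kcal/mol: by so much this step's barrier moves from B3LYP-D3(BJ)/def2-SVP, 23.1 kcal/mol, to B3LYP-D3(BJ)/def2-TZVP, 23.6 kcal/mol. The 171 steps of its class computed alike show +0.6 kcal/mol in the median for that change, eight of ten between +0.1 kcal/mol and +1.0 kcal/mol: this step lies inside that span. In eight of ten or more of these steps the class's median, added to the barrier at B3LYP-D3(BJ)/def2-SVP, gave the barrier at B3LYP-D3(BJ)/def2-TZVP to within 0.5 kcal/mol: on a next step of the class computed alike allow for that much. Tried on this step: 23.7 kcal/mol expected, 23.6 kcal/mol found at B3LYP-D3(BJ)/def2-TZVP: off by 0.1 kcal/mol, inside the allowance.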